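Given only `C1(=C(N)N(Nc2ccc(cc2)C)C2=C(C(=O)CC(C2)(C)C)[C@H]1c1cc2c(cccc2)n[c:2]1[Cl:1])C(OCC)=O.C[S-:5]>>c1cccc2c1cc([C@@H]1C3C(=O)CC(C)(CC=3N(C(N)=C1C(=O)OCC)Nc1ccc(cc1)C)C)[c:2]([S:5]C)n2.[Cl-:1]`, the forecaster reasoned that the ring nitrogen beside C2 could take up the negative charge as S5 adds. What happens here is an attack of an anionic nucleophile at an aromatic carbon that carries a halogen.

Is that enough help for the attack? The forecaster judged that this one ring nitrogen would be the only activation, with no further group to stabilise a deep addition intermediate. It also expected sulfur to be a soft, fairly stabilised anion and chloride a good leaving group. What, then, should the transition state look like? S5 should be nearly bonded to C2 there. The forecaster pictured C2-Cl1 as stretched but unbroken.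

And what would reaching that structure cost? The forecaster reasoned that the pyridine ring would lose some of its delocalisation, offset in part by the nitrogen. That balance should set an intrinsic barrier. In the gas phase the bare thiolate should be held by weak contacts to the amino group and to the hydrogen on the neighbouring hydrazine-type nitrogen. The forecaster argued that these contacts must be partly given up as S5 moves to C2. The large substituent on the adjacent ring carbon should also hinder approach to C2. The forecaster concluded that both costs would raise the barrier above the intrinsic value.

Which numbers can test all this? The neural network potential OrbMol v2 provided both energies and geometries. Gas-phase free energy (low modes after Grimme, 1 atm and 298 K) is meant, measured from the two partners' complex.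

How large is the barrier, then? The calculation finds a barrier of 6.9 kcal/mol. The blind forecast of 21.0 kcal/mol for the barrier lay 14.1 kcal/mol too high. And what does the whole step release or demand? The two sides differ by a reaction energy of -59.6 kcal/mol between the path's two minima, the products lying together as one complex. The start is one located arrangement of the partners, in one conformer, which need not be the lowest.

The remaining questions concern the two changing bonds. GFN2-xTB yielded charges and Wiberg bond orders.

How close does S5 stand to C2 at the saddle? The computed structure has C2-S5 measuring 2.26 Å in the transition state. The forecast of 2.15 Å for C2-S5 was 0.11 Å too short. What is the scale for that distance? The product shows C2-S5 of length 1.76 Å at the end of the path. Does the bond order tell the same story for the new bond? The saddle point carries a C2-S5 bond order of 0.46 at the saddle.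

What, finally, has happened to the bond to chlorine? The same structure has a C2-Cl1 bond order of 0.82. How long was that bond at the beginning? The computation returns C2-Cl1 measuring 1.76 Å at the path's start. And at the transition state? The optimised structure shows C2-Cl1 measuring 1.86 Å at the transition state. The forecast of 2.02 Å for C2-Cl1 was 0.16 Å too long. The potential was built to copy ωB97M-V/def2-TZVPD. To match DFT on similar steps, the energy of the saddle point was lowered by three tenths of a kcal/mol.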